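`Fc1ccc([N:2]=[N+:4]=[N-:6])cc1.N#CC[CH:5]=[CH2:7]`

Both reactions start from the same alkene, `[CH2:7]=[CH:5]CC#N`, and both build the same kind of ring. An azide, with its three nitrogens N2, N4 and N6 in a row, adds across the double bond between C5 and C7. Two bonds form, N2-C5 and N6-C7, and a ring of five atoms closes from N2, N4, N6, C7 and C5. In the product C5-C7 drops to a single bond, and N2-N4 drops to a single bond as well. C5 keeps the methylene that carries the cyano group.

One thing differs between the reactions, the group on N2. The 4-fluorophenyl member is `Fc1ccc([N:2]=[N+:4]=[N-:6])cc1.N#CC[CH:5]=[CH2:7]>>N#CC[C@H:5]1[N:2](c2ccc(F)cc2)[N:4]=[N:6][CH2:7]1`, and the trimethylsilyl member is `C[Si](C)(C)[N:2]=[N+:4]=[N-:6].N#CC[CH:5]=[CH2:7]>>C[Si](C)(C)[N:2]1[N:4]=[N:6][CH2:7][C@@H:5]1CC#N`. The atom bonded to N2 is a ring carbon in the one and silicon in the other. The group stands directly on N2, an atom that gains a bond. N6, the other nitrogen that gains a bond, lies at the opposite end of the azide.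

What does exchanging one group for the other do to the barrier? Does the exchange show at the bond forming on the substituted nitrogen, at the bond forming at the opposite end, or at both? In what comes next, unless the sentence names something else, read every energy as electronic energy at ωB97M-V/def2-TZVP on geometries from B3LYP-D3(BJ)/def2-SVP in the gas phase and every barrier as measured from the separated molecules. Between the two members, going from the 4-fluorophenyl member to the trimethylsilyl member raises the barrier in electronic energy above the separated molecules at ωB97M-V/def2-TZVP//B3LYP-D3(BJ)/def2-SVP in the gas phase by 2.7 kcal/mol, from 18.0 kcal/mol to 20.7 kcal/mol. A second pair of numbers comes from the geometry calculation itself: the barrier in electronic energy above the separated molecules at B3LYP-D3(BJ)/def2-SVP in the gas phase for the 4-fluorophenyl member, 11.8 kcal/mol, is lower than that for the trimethylsilyl member, 14.2 kcal/mol.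

The transition states come next, starting at the nitrogen that carries the group. In the optimised structures, N2-C5 at the transition state of the 4-fluorophenyl member, 2.17 Å, is longer than that bond at the transition state of the trimethylsilyl member, 2.10 Å. From here on, bond orders are Wiberg bond orders in the IAO basis, at B3LYP-D3(BJ)/def2-SVP. Turning to the opposite end of the azide, the two members are about the same in the N6-C7 distance and the mean share of their change in bond order that the two forming bonds have made, all at the transition state.

How do the two forming bonds compare within each structure? N6-C7 at the transition state of the 4-fluorophenyl member, 2.07 Å, is shorter than N2-C5, 2.17 Å, and N2-C5 at the transition state of the trimethylsilyl member, 2.10 Å, is longer than N6-C7, 2.06 Å. How evenly do the bonds change in each member? In the calculation, the synchronicity at the transition state of the 4-fluorophenyl member, 0.89, is smaller than that at the transition state of the trimethylsilyl member, 0.95. Both steps end in a ring of the kind drawn above, and for these endpoints the reaction energy in electronic energy between the separate, relaxed molecules of the two sides at ωB97M-V/def2-TZVP//B3LYP-D3(BJ)/def2-SVP in the gas phase for the 4-fluorophenyl member, -30.4 kcal/mol, is lower than that for the trimethylsilyl member, -25.1 kcal/mol.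

Does the N2-C5 distance at the transition state go along with the barrier in this pair?

In this pair the lower barrier in electronic energy above the separated molecules at ωB97M-V/def2-TZVP//B3LYP-D3(BJ)/def2-SVP in the gas phase goes with the longer N2-C5 distance at the transition state.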